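Take the step as drawn and ask what has to be known about it: `O(c1cc(cc([c:2]1[CH:1]=[CH2:7])OC)/C=C/c1ccc(cc1)C(N1CCN(Cc2ccc(cc2)C(F)(F)F)CC1)=O)C.C[CH:3]C>>c1cc(ccc1CN1CCN(C(=O)c2ccc(/C=C/c3cc([c:2]([CH:1][CH2:7][CH:3](C)C)c(OC)c3)OC)cc2)CC1)C(F)(F)F`. The forecaster reasoned that the isopropyl radical would attack C7 through C3 and leave a benzylic radical on C1. What would that attack cost, and how close would C3 have to come to C7? The forecaster judged the step clearly exothermic, since a pi bond would be traded for a stronger sigma bond and the new radical would be delocalised into the arene. An early transition state should come from that, with a long forming C7-C3 bond. The forecaster argued that a nucleophilic radical would prefer an electron-poor alkene. It reasoned that the two methoxy groups flanking C2 would enrich the ring and offer no polar help. The forecaster reasoned that the lost attraction between the bound partners would add to the intrinsic barrier of the attack. It expected the methoxy groups and the enriched ring to raise the barrier further. The forecaster inferred one value for the barrier and one length for C7-C3 in the transition state.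

In kind, the step is an attack of a carbon radical at the methylene end of a vinyl arene.

Which bonds have to be watched? C7-C3 is the one bond drawn as forming, and C7-C1 turns into a single bond in the product. What does C7-C1 measure in the three structures? The optimised structures have C7-C1 measuring 1.33 Å in the path's first minimum, C7-C1 at 1.35 Å in the transition structure and C7-C1 at 1.49 Å in the path's last minimum. C1-C2 joins the vinyl group to the ring, and its length needs checking as well. The same three structures have a C1-C2 distance of 1.47 Å at the path's reactant end, C1-C2 at 1.46 Å at the saddle point and C1-C2 at 1.38 Å in the path's last minimum. And the new bond itself? The product has C7-C3 measuring 1.55 Å at the path's end, and the saddle point has C7-C3 measuring 2.38 Å in the transition state. The forecast of 2.30 Å for C7-C3 is 0.08 Å shorter than the calculated value.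

That leaves the energy, and a sceptic asks first where such a figure comes from. Geometries and energies were obtained with a neural network potential named OrbMol v2. Numbers mean gas-phase electronic energy, counted from the partners' complex. What separates the two sides of the step? The computation finds a reaction energy of -32.4 kcal/mol from start to end of the path. How high is the climb to the transition state? The answer is a barrier that comes to 5.7 kcal/mol. The blind forecast of 8.0 kcal/mol for the barrier lies 2.3 kcal/mol over the calculated value. The barrier starts from one conformer and arrangement of the partners, and a lower one may exist. The potential was trained to match ωB97M-V with def2-TZVPD.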